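On the alkene side of `[CH:6]#[N+:7][NH-:5].CC(=O)[C:2](C)=[CH2:1]>>CC(=O)[C@@:2]1(C)[CH:6]=[N:7][NH:5][CH2:1]1`, C2 carries a methyl group and an acetyl group, and C1 is a plain methylene end with two hydrogens. The step drawn here, read from left to right, is a 1,3-dipolar cycloaddition of a nitrile imine to an alkene. The nitrile imine `[CH:6]#[N+:7][NH-:5]` has hydrogen as its sole substituent at each end: C6 bears one hydrogen and N5 bears one hydrogen. Between them stands N7, which bears no hydrogen and has a formal positive charge, and the formal negative charge is drawn on N5. C6 is joined to N7 by a triple bond, and N7 is joined to N5 by a single bond. The alkene `[CH2:1]=[C:2](C)C(C)=O` is a ketone whose carbonyl carbon is attached directly to C2, so the carbonyl group stands right next to a reacting atom. The carbonyl oxygen and the two methyl groups keep their bonds as drawn. Two bonds form. C6, the carbon end of the nitrile imine, joins C2, the alkene carbon with the two groups, in the new bond C6-C2. N5, the nitrogen end, joins the methylene carbon C1 in the new bond N5-C1. In the same step, C2-C1 drops to a single bond and C6-N7 drops to a double bond. N7 and N5 are drawn with a single bond between them on both sides of the arrow. The product `CC(=O)[C@@:2]1(C)[CH:6]=[N:7][NH:5][CH2:1]1` has a new five-membered ring and no formal charges. C2 is now a stereocentre as drawn, holding the methyl and acetyl groups, and C6 and N5 each still bear their hydrogen. Both barriers are electronic energies in the gas phase, counted from the separated molecules, on geometries from B3LYP-D3(BJ)/def2-SVP. -6.9 kcal/mol: by so much this step's barrier moves from B3LYP/def2-SVP, 9.6 kcal/mol, to B3LYP-D3(BJ)/def2-SVP, 2.7 kcal/mol. Among the 173 steps of its class computed alike the median move is -6.6 kcal/mol; between -7.9 kcal/mol and -5.7 kcal/mol lie eight of ten: this step lies inside that span. The barrier at B3LYP/def2-SVP with the class's median added came within 1.3 kcal/mol of the barrier at B3LYP-D3(BJ)/def2-SVP in eight of ten or more of these steps: allow for as much on a next step of the class. For this step the sum is 3.0 kcal/mol and the barrier at B3LYP-D3(BJ)/def2-SVP 2.7 kcal/mol: 0.3 kcal/mol apart, within the allowance; with nothing added the two barriers lie 6.9 kcal/mol apart; this step is itself among the 173 steps counted.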